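Bonds to make and break in `CCCC[C:9](C)=[O+:4][BH3-:8]>>CCCC[C@@H:9](C)[O:4][BH2:8]`: H8-C9 has to form and B8-H8 has to break. The step drawn here, read from left to right, is a hydride shift from boron to carbon in the Lewis adduct of a borane and a carbonyl compound. The reactant, `[BH3-:8][O+:4]=[C:9](C)CCCC`, is a single molecule: a ketone whose oxygen, O4, carries a boron atom, B8. The carbonyl carbon C9 bears a methyl group and an unbranched butyl chain, and a double bond joins it to O4. C9 has three neighbours and no hydrogen. B8 has four bonds, one to O4 and three to hydrogens, and H8 is the one of those hydrogens that moves. The drawing puts a formal plus charge on O4 and a formal minus charge on B8. Reading along the reacting atoms, H8 is bonded to B8, B8 to O4 and O4 to C9, so H8 starts three bonds away from C9. No second molecule is drawn on the left, and H8 stays within this one. In the same step, the C9-O4 bond drops to a single bond. B8-O4 is drawn as a single bond on both sides of the arrow. The methyl group, the butyl chain and the two unnamed hydrogens on B8 are drawn unchanged. In the product, `[BH2:8][O:4][C@H:9](C)CCCC`, the new bond is H8-C9. C9 now bears four different groups, namely the former H8, O4, the methyl group and the butyl chain, and it is drawn with a defined configuration. O4 now has two single bonds and no formal charge. B8 now bears O4 and two hydrogens, also with no formal charge. Counted from the reactant at its lowest located minimum: electronic energies, gas phase, geometries from B3LYP-D3(BJ)/def2-SVP throughout. The barrier of this step: 18.9 kcal/mol at B3LYP/def2-SVP; 18.0 kcal/mol at B3LYP-D3(BJ)/def2-SVP; the move, -0.9 kcal/mol. For that change the class's median is -1.0 kcal/mol over 151 steps computed alike; eight of ten lie between -1.8 kcal/mol and -0.5 kcal/mol; this step lies inside that span. The barrier at B3LYP/def2-SVP with the class's median added came within 0.8 kcal/mol of the barrier at B3LYP-D3(BJ)/def2-SVP in eight of ten or more of these steps: allow for as much on a next step of the class. On this step itself 18.9 kcal/mol with the median added gives 17.9 kcal/mol, 0.1 kcal/mol from the 18.0 kcal/mol at B3LYP-D3(BJ)/def2-SVP: within that allowance; without the median added the miss is 0.9 kcal/mol; this step is one of the 151 steps counted.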